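The ring of atoms in which the bonds change has six members at the saddle point, and the step is drawn as `[H]/[N:8]=[C:4](C)/[C:6](N)=[CH:2]\C.[CH4:5]>>C/[C:4]([NH2:8])=[C:6](\N)[CH:2](C)[CH3:5]`.

A carbon-carbon bond forms, a hydrogen-nitrogen bond forms, a carbon-hydrogen bond breaks, a carbon-carbon single bond becomes a double bond, a carbon-carbon double bond becomes a single bond and a carbon-nitrogen double bond becomes a single bond: this pattern the step shares with the other members of its class, steps that start from two molecules, all from a public data set, all recomputed at one level.

For the class it counts which bonds change and which of them share an atom, nothing else in the molecules; no member has more than 9 non-hydrogen atoms.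

One partner is an open-chain imine with a carbon-carbon double bond attached. N8 carries a hydrogen and is double-bonded to C4, C4 carries a methyl group and is joined by a single bond to C6, C6 carries an amino group and is double-bonded to C2, and C2 carries a hydrogen and a methyl group. The other partner is methane, where C5 carries H5 and three further hydrogens. C5-H5 breaks, C2-C5 forms and N8-H5 forms: the carbon of methane ends up on C2, and the former H5 on N8. Along the chain, C4-N8 drops to a single bond, C6-C4 rises to a double bond and C2-C6 drops to a single bond. In the product, C2 carries one hydrogen and two methyl groups, C4 carries a methyl group and an amino group built on N8, and C6 keeps its amino group on the new double bond to C4.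

In this class two molecules meet at the saddle point; its barriers here are measured from the separated molecules, at B3LYP-D3(BJ)/def2-SVP, gas phase, on that level's own geometries and harmonic frequencies.

A barrier with zero-point energy is the electronic barrier plus the change in the energy that vibrations retain at absolute zero.

This step has an electronic barrier of 51.7 kcal/mol; with zero-point energy it stands at 50.2 kcal/mol: a correction of -1.5 kcal/mol.

Four in five of 48 counted steps of the class show a correction from -2.0 kcal/mol to -0.3 kcal/mol, median -1.2 kcal/mol; this step's correction lies inside that range.

A margin of 0.9 kcal/mol around the electronic barrier less 1.2 kcal/mol took in at least four in five of these steps: keep it for a further step.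

Checked on this step itself: 50.5 kcal/mol from the rule, 50.2 kcal/mol from the calculation, a distance of 0.3 kcal/mol, inside the margin.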